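`N#CC[C:3]1=[CH:8][C@H:4]2CC[C@@H:5]1[C:9]2=[O:1]`

A cyanomethyl group sits on C3 in the reaction as drawn, `N#CC[C:3]1=[CH:8][C@H:4]2CC[C@@H:5]1[C:9]2=[O:1]>>N#CC[C:3]1=[CH:5]CC[CH:4]=[CH:8]1.[C-:9]#[O+:1]`. As drawn, from left to right, this step is a cheletropic loss of carbon monoxide from a cyclic ketone to a diene.

The ketone is built on a six-membered ring that carries a one-carbon bridge. That bridge is the carbonyl carbon C9, with O1 on it, and it spans C4 and C5. These two bridgehead carbons each bear one hydrogen, C9, and one methylene group of the two-carbon link that joins them. Beyond those, C4 is bonded to C8 and C5 is bonded to C3. The third link between the bridgeheads is the double bond between C3 and C8. C8 bears one hydrogen. C3 bears the cyanomethyl group, and a methylene group lies between the cyano group and C3. The substituent makes the bridgeheads different: C5 is attached to the substituted carbon C3, and C4 to C8, which bears hydrogen. Both bridgeheads are drawn as stereocentres.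

Two bonds break: C4-C9 and C5-C9, the only links of C9 to the ring. C9 and O1 leave as carbon monoxide, where C9-O1 is drawn as a triple bond, with a formal negative charge on C9 and a formal positive charge on O1. In the ring, C8-C3 drops to a single bond. C4-C8 rises to a double bond, and C3-C5 rises to a double bond. The six-membered ring of the ketone stays in the product, now with two double bonds joined through one single bond. C4, C5 and C8 each bear one hydrogen there, and neither C4 nor C5 remains a stereocentre.

Both barriers count from the reactant at its lowest located minimum, at B3LYP-D3(BJ)/def2-SVP in the gas phase, with geometries and harmonic frequencies of that level; in this class one molecule passes through the saddle point. Added here is the change in zero-point energy, the energy that a molecule's vibrations keep even at absolute zero. In electronic energy 34.2 kcal/mol, with zero-point energy 31.7 kcal/mol: this reaction's correction comes to -2.5 kcal/mol. Four in five of 383 counted reactions of the class show a correction from -2.8 kcal/mol to -2.3 kcal/mol, median -2.5 kcal/mol. For a further reaction of the class: its electronic barrier less 2.5 kcal/mol, margin 0.3 kcal/mol: enough in at least four of five counted reactions. For this reaction the median correction gives 31.7 kcal/mol, the computed barrier 31.7 kcal/mol: a gap of 0.0 kcal/mol, inside the margin.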